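What sits on the reacting atoms? Start from the reaction as drawn: `[CH:4]#[N+:6][CH2-:1].FC(F)(F)Oc1ccc([C:5]#[N:3])cc1>>FC(F)(F)Oc1ccc([C:5]2=[N:3][CH2:1][N:6]=[CH:4]2)cc1`. C4 carries one hydrogen and is bound to N6. C1, at the other end of that short chain, is a methylene end with a formal negative charge, and N6 between them bears the formal positive charge. In the other molecule, C5 is the carbon of the cyano group and has the benzene ring on it, while N3 is the cyano nitrogen and carries nothing else. The trifluoromethoxy group stands on the same ring, para to the cyano group. C4-C5 forms and C1-N3 forms, so a five-membered ring closes through C5, N3, C1, N6 and C4. C5-N3, a triple bond on the left, stands as a double bond in that ring, and C4-N6 likewise goes from a triple to a double bond.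

As drawn, from left to right, this step is a 1,3-dipolar cycloaddition of a nitrile ylide to a nitrile.

What has to be known next is how high the saddle point lies, and a barrier is always a barrier at some level. The saddle point and the minima on both sides were optimised at B3LYP-D3(BJ)/def2-SVP in the gas phase, and every other level named here is a single point on those geometries. Energies are given in electronic energy at B3LYP-D3(BJ)/def2-SVP in the gas phase, unless something else is named, and a barrier is counted from the separated molecules. How high is the barrier at the geometry's own level, and how far does the number differ from one level to the next?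

The starting figure is a 6.0 kcal/mol barrier in electronic energy above the separated molecules at B3LYP-D3(BJ)/def2-SVP in the gas phase. Can that figure stand alone? A single point on those geometries brings a 6.3 kcal/mol barrier in electronic energy above the separated molecules at M06-2X/6-31G(d)//B3LYP-D3(BJ)/def2-SVP in the gas phase. Next stands a 4.9 kcal/mol barrier in electronic energy above the separated molecules at PBE0-D3(BJ)/def2-SVP//B3LYP-D3(BJ)/def2-SVP in the gas phase. That name on the other basis set gives a 6.4 kcal/mol barrier in electronic energy above the separated molecules at PBE0-D3(BJ)/def2-TZVP//B3LYP-D3(BJ)/def2-SVP in the gas phase. Two levels remain to be asked. One of them brings a 9.9 kcal/mol barrier in electronic energy above the separated molecules at ωB97X-D/def2-TZVP//B3LYP-D3(BJ)/def2-SVP in the gas phase. The other brings an 8.1 kcal/mol barrier in electronic energy above the separated molecules at ωB97M-V/def2-TZVP//B3LYP-D3(BJ)/def2-SVP in the gas phase.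

What about the two ends of the step, the separate molecules on each side? The geometry's own level gives a reaction energy of -63.0 kcal/mol in electronic energy between the separate, relaxed molecules of the two sides at B3LYP-D3(BJ)/def2-SVP in the gas phase. The single points, in the same order, start with a reaction energy of -68.8 kcal/mol in electronic energy between the separate, relaxed molecules of the two sides at M06-2X/6-31G(d)//B3LYP-D3(BJ)/def2-SVP in the gas phase. Then comes a reaction energy of -73.5 kcal/mol in electronic energy between the separate, relaxed molecules of the two sides at PBE0-D3(BJ)/def2-SVP//B3LYP-D3(BJ)/def2-SVP in the gas phase. Its partner gives a reaction energy of -69.4 kcal/mol in electronic energy between the separate, relaxed molecules of the two sides at PBE0-D3(BJ)/def2-TZVP//B3LYP-D3(BJ)/def2-SVP in the gas phase. The next one is a reaction energy of -64.8 kcal/mol in electronic energy between the separate, relaxed molecules of the two sides at ωB97X-D/def2-TZVP//B3LYP-D3(BJ)/def2-SVP in the gas phase. The list closes with a reaction energy of -65.5 kcal/mol in electronic energy between the separate, relaxed molecules of the two sides at ωB97M-V/def2-TZVP//B3LYP-D3(BJ)/def2-SVP in the gas phase.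

A sceptic still wants each barrier set against the starting figure, one level at a time. Beginning with the first single point, going from B3LYP-D3(BJ)/def2-SVP to M06-2X/6-31G(d)//B3LYP-D3(BJ)/def2-SVP, in electronic energy in the gas phase, moves the barrier, counted from the separated molecules, by 0.3 kcal/mol, which counts as about the same. Turning to the pair that shares a name, going from B3LYP-D3(BJ)/def2-SVP to PBE0-D3(BJ)/def2-SVP//B3LYP-D3(BJ)/def2-SVP, in electronic energy in the gas phase, lowers the barrier, counted from the separated molecules, by 1.1 kcal/mol. For its partner, going from B3LYP-D3(BJ)/def2-SVP to PBE0-D3(BJ)/def2-TZVP//B3LYP-D3(BJ)/def2-SVP, in electronic energy in the gas phase, moves the barrier, counted from the separated molecules, by 0.4 kcal/mol, which counts as about the same. Two levels are left to check. Of these, going from B3LYP-D3(BJ)/def2-SVP to ωB97X-D/def2-TZVP//B3LYP-D3(BJ)/def2-SVP, in electronic energy in the gas phase, raises the barrier, counted from the separated molecules, by 3.9 kcal/mol. Last comes the remaining single point, where going from B3LYP-D3(BJ)/def2-SVP to ωB97M-V/def2-TZVP//B3LYP-D3(BJ)/def2-SVP, in electronic energy in the gas phase, raises the barrier, counted from the separated molecules, by 2.1 kcal/mol.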